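Of the atoms that react in `c1cc([C@@H:9]2[CH:3]=[CH:4][CH2:7][N:5]=[N:8]2)ccn1>>c1cc(/[CH:9]=[CH:3]\[CH:4]=[CH2:7])ccn1.[N:8]#[N:5]`, one carries a substituent other than hydrogen: C9 bears a pyridine ring, joined through the ring carbon opposite the pyridine nitrogen. C9 has four different neighbours: a hydrogen, the pyridine ring, N8 and C3. It is a stereocentre as drawn. The reactant `[CH:4]1=[CH:3][C@@H:9](c2ccncc2)[N:8]=[N:5][CH2:7]1` is a six-membered ring of four carbons and two nitrogens, running C9, C3, C4, C7, N5, N8 and back to C9. C3 and C4 each bear one hydrogen and share the carbon-carbon double bond of this ring. C7 is a methylene group, joined to C4 and N5. N5 and N8 share the nitrogen-nitrogen double bond and bear neither hydrogen nor any other group. The substituted carbon C9 thus stands next to N8 at one end of that double bond, and the methylene carbon C7 stands next to N5 at the other end. The step drawn here, read from left to right, is a retro-Diels-Alder loss of dinitrogen from a 3,6-dihydropyridazine to a diene.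

Read in that direction, the ring opens at two places. C9-N8 breaks and C7-N5 breaks; these are the two bonds that tie the nitrogen pair to carbon. The pair leaves as dinitrogen, `[N:8]#[N:5]`, and N5-N8 goes from the double bond of the ring to a triple bond. The four carbons remain as an open chain in the order C9, C3, C4, C7. Within this chain C9-C3 rises to a double bond, C4-C7 rises to a double bond, and C3-C4 drops to a single bond. The result is the diene `[CH2:7]=[CH:4]/[CH:3]=[CH:9]\c1ccncc1`. C9 keeps its hydrogen and the pyridine ring, and it now has three neighbours, so the stereocentre is gone. C7 is now a terminal methylene group. The new double bond C9-C3 is drawn with the pyridine ring and C4 on the same side. Six bonds change in all: two break, and four change their order. No bond of the pyridine ring is among them.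

How far a bond has come means the share that it has made of its change in Wiberg bond order between the path's two ends; energies are electronic, at B3LYP-D3(BJ)/def2-SVP, in the gas phase, counted from the minimum at the reactant end of the path. 8.4 kcal/mol up to the saddle point, -33.4 kcal/mol from end to end of the path. At the saddle point C9-N8 measures 1.97 Å (bond order 0.50) and C7-N5 measures 1.71 Å (bond order 0.68). There the two breaking bonds have come 37% of their way on the mean; in its class, 274 steps computed alike, the median is 38% and eight of ten lie between 35% and 41%: this step lies inside that span. These steps split at their median reaction energy, -31.5 kcal/mol: the more downhill half has its saddle points at a median of 38%, the other half at 39%: within a point of each other: in this class the two halves do not part; this step is of the more downhill half. Beside two other classes computed alike, from the most downhill on, each with its median reaction energy and the median of how far the bonds have come at its saddle points: this step's class, 274 steps: -31.5 kcal/mol, 38%; a 6 pi electrocyclic ring closure, 174 steps: -22.7 kcal/mol, 40%; an ester pyrolysis (syn elimination of an acid from a carboxylic or carbonic ester), 54 steps: +9.6 kcal/mol, 53%. Eight of ten or more of the steps of this step's class keep within 3 points of its median; allow for as much on a next step of the class.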